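I have one saddle point for this sulfur compound: how far does its barrier differ when I change the level of theory?

Start with what is drawn: `COC[C:4](=[CH2:2])[CH2:8][S@+:1](C)[CH2-:9]>>COC[C:4]([CH2:2][CH2:9][S:1]C)=[CH2:8]`. S1 bears a formal positive charge and holds a methyl group, C8 and C9. C9 is a methylene carbon with a formal negative charge, right next to S1. C8 links S1 to C4, and C4 carries the methoxymethyl group and a double bond to C2, a terminal methylene. From left to right, C2-C9 forms, C8-S1 breaks, C4-C8 rises to a double bond and C2-C4 drops to a single bond. As drawn, from left to right, this step is a [2,3]-sigmatropic rearrangement of an allylic sulfonium or ammonium ylide. At the saddle point the reacting atoms form a ring of five atoms.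

The saddle point and the minima on both sides were optimised at B3LYP-D3(BJ)/def2-SVP, and every other level here is a single point on those geometries. How far does the barrier differ at each of those levels, and how high does it stand at each one?

What follows is electronic energy at B3LYP-D3(BJ)/def2-SVP in the gas phase wherever nothing else is named, with each barrier counted from the reactant at its lowest located minimum. Begin with the two levels that keep the basis set of the geometry's own level. For the first of them, set against B3LYP-D3(BJ)/def2-SVP, B3LYP/def2-SVP//B3LYP-D3(BJ)/def2-SVP lowers the barrier, counted from the reactant at its lowest located minimum, by 1.3 kcal/mol, both in electronic energy in the gas phase. For the second, set against B3LYP-D3(BJ)/def2-SVP, PBE0-D3(BJ)/def2-SVP//B3LYP-D3(BJ)/def2-SVP moves the barrier, counted from the reactant at its lowest located minimum, by 0.8 kcal/mol, which counts as about the same, both in electronic energy in the gas phase. Then comes a pair of levels sharing one functional, each on a basis set of its own. Here, set against B3LYP-D3(BJ)/def2-SVP, M06-2X/6-31G(d)//B3LYP-D3(BJ)/def2-SVP raises the barrier, counted from the reactant at its lowest located minimum, by 1.6 kcal/mol, both in electronic energy in the gas phase. With the other basis set of that pair, set against B3LYP-D3(BJ)/def2-SVP, M06-2X/6-311+G(d,p)//B3LYP-D3(BJ)/def2-SVP moves the barrier, counted from the reactant at its lowest located minimum, by 0.5 kcal/mol, which counts as about the same, both in electronic energy in the gas phase. One further functional remains, and set against B3LYP-D3(BJ)/def2-SVP, ωB97X-D/6-311+G(d,p)//B3LYP-D3(BJ)/def2-SVP raises the barrier, counted from the reactant at its lowest located minimum, by 2.2 kcal/mol, both in electronic energy in the gas phase.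

Now the barriers themselves, in that same order, with the geometry's own level at the head. The step has a barrier in electronic energy above the reactant at its lowest located minimum at B3LYP-D3(BJ)/def2-SVP in the gas phase that comes to 3.1 kcal/mol. Next comes a barrier in electronic energy above the reactant at its lowest located minimum at B3LYP/def2-SVP//B3LYP-D3(BJ)/def2-SVP in the gas phase that comes to 1.8 kcal/mol. The calculation then assigns the step a barrier in electronic energy above the reactant at its lowest located minimum at PBE0-D3(BJ)/def2-SVP//B3LYP-D3(BJ)/def2-SVP in the gas phase that comes to 3.9 kcal/mol. The pair follows, opening with a barrier in electronic energy above the reactant at its lowest located minimum at M06-2X/6-31G(d)//B3LYP-D3(BJ)/def2-SVP in the gas phase that comes to 4.7 kcal/mol. Its partner brings a barrier in electronic energy above the reactant at its lowest located minimum at M06-2X/6-311+G(d,p)//B3LYP-D3(BJ)/def2-SVP in the gas phase that comes to 3.6 kcal/mol. The list closes with a barrier in electronic energy above the reactant at its lowest located minimum at ωB97X-D/6-311+G(d,p)//B3LYP-D3(BJ)/def2-SVP in the gas phase that comes to 5.3 kcal/mol.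

What about the two ends of the step, product against reactant? Taking the levels in that order once more, the step has a -55.4 kcal/mol reaction energy in electronic energy between the separate, relaxed molecules of the two sides at B3LYP-D3(BJ)/def2-SVP in the gas phase and a -57.0 kcal/mol reaction energy in electronic energy between the separate, relaxed molecules of the two sides at B3LYP/def2-SVP//B3LYP-D3(BJ)/def2-SVP in the gas phase. The next two entries are a -56.9 kcal/mol reaction energy in electronic energy between the separate, relaxed molecules of the two sides at PBE0-D3(BJ)/def2-SVP//B3LYP-D3(BJ)/def2-SVP in the gas phase and a -62.4 kcal/mol reaction energy in electronic energy between the separate, relaxed molecules of the two sides at M06-2X/6-31G(d)//B3LYP-D3(BJ)/def2-SVP in the gas phase. The remaining two are a -59.6 kcal/mol reaction energy in electronic energy between the separate, relaxed molecules of the two sides at M06-2X/6-311+G(d,p)//B3LYP-D3(BJ)/def2-SVP in the gas phase and a -59.4 kcal/mol reaction energy in electronic energy between the separate, relaxed molecules of the two sides at ωB97X-D/6-311+G(d,p)//B3LYP-D3(BJ)/def2-SVP in the gas phase.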